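What sits on the reacting atoms? The first partner is `O=C1CC[N+:8](=[CH2:4])[N-:9]1`. Its methylene carbon C4 is joined by a double bond to N8, which bears the formal positive charge. N8 is bonded to N9, which bears the formal negative charge. N9 is also bonded to the carbonyl carbon of the ring, and two methylene groups complete the ring between that carbonyl carbon and N8. The second partner is `COC(=O)C[C:7]#[CH:1]`. Its triple bond C7-C1 has two unlike ends: C1 carries a hydrogen, and C7 carries a methylene group that leads on to the methyl ester.

Which bonds can form? Each partner offers two reacting ends, so two pairings exist. The substituted carbon at carbon path is `O=C1CC[N+:8](=[CH2:4])[N-:9]1.COC(=O)C[C:7]#[CH:1]>>COC(=O)C[C:7]1=[CH:1][N:9]2C(=O)CC[N:8]2[CH2:4]1`: C4-C7 forms and N9-C1 forms, giving `COC(=O)CC1=CN2C(=O)CCN2C1`. The substituted carbon at nitrogen path is `O=C1CC[N+:8](=[CH2:4])[N-:9]1.COC(=O)C[C:7]#[CH:1]>>COC(=O)C[C:7]1=[CH:1][CH2:4][N:8]2CCC(=O)[N:9]21`: C4-C1 forms and N9-C7 forms, giving `COC(=O)C[C:7]1=[CH:1][CH2:4][N:8]2CCC(=O)[N:9]12`. On each path C4-N8 drops to a single bond and C7-C1 drops to a double bond. The substituted carbon C7 ends up bonded to C4 in the one product and to N9 in the other, and the two names come from this.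

Which pairing should have the lower barrier, judging from the structures alone? The forecaster reasoned that the methylene spacer would insulate the triple bond from the ester carbonyl. It reasoned that the frontier orbitals of the alkyne would be polarized toward C1. The forecaster judged that the dipole would be rather electrophilic and the alkyne unactivated. The forecaster argued that the empty orbital of the dipole would be largest at C4 and would pair with the filled orbital of the alkyne at C1. That pairing should favour C4-C1 bonding. The forecaster thought that the terminal carbon would also sit best beside the exposed methylene carbon. The forecaster expected that the substituted carbon at nitrogen path would have the lower barrier. It guessed the size of the gap as well. Unless something else is named, barriers are counted from the separated molecules and given in electronic energy, in the gas phase, at ωB97M-V/def2-TZVP//B3LYP-D3(BJ)/def2-SVP. On the ordering of the two paths, the blind forecast that the substituted carbon at nitrogen path would have the lower barrier holds: the barrier in electronic energy above the separated molecules at ωB97M-V/def2-TZVP//B3LYP-D3(BJ)/def2-SVP in the gas phase on the substituted carbon at carbon path, 7.4 kcal/mol, is higher than that on the substituted carbon at nitrogen path, 3.1 kcal/mol. The blind forecast of 2.0 kcal/mol for the gap by which the substituted carbon at nitrogen path would lie below the other, both barriers taken in electronic energy above the separated molecules at ωB97M-V/def2-TZVP//B3LYP-D3(BJ)/def2-SVP in the gas phase, came out 2.3 kcal/mol too small.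

Where does the calculation come down? The substituted carbon at nitrogen path is favoured over the substituted carbon at carbon path, of the paths computed. In the calculation, the barrier in electronic energy above the separated molecules at ωB97M-V/def2-TZVP//B3LYP-D3(BJ)/def2-SVP in the gas phase of the substituted carbon at carbon path lies 4.3 kcal/mol above that of the substituted carbon at nitrogen path.

The transition states come next. Charges are IAO charges and bond orders are Wiberg bond orders in the IAO basis, at B3LYP-D3(BJ)/def2-SVP. How far along is each path there? The transition state is early in both paths. The two paths are about the same in the mean share of their change in bond order that the two forming bonds have made and the charge on C4, all at the transition state.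

What differs between the two saddle points? The synchronicity at the transition state of the substituted carbon at carbon path, 0.89, is larger than that at the transition state of the substituted carbon at nitrogen path, 0.71. At N9, the charge on N9 at the transition state of the substituted carbon at nitrogen path, -0.31 e, is more negative than that at the transition state of the substituted carbon at carbon path, -0.28 e.

Which charges do the alkyne carbons carry? The substituted carbon at nitrogen path shows -0.25 e on C1 at the transition state of the substituted carbon at nitrogen path and 0.02 e on C7. The substituted carbon at carbon path shows -0.17 e on C1 at the transition state of the substituted carbon at carbon path and -0.09 e on C7.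

How do the two products compare in energy? The reaction energy in electronic energy between the separate, relaxed molecules of the two sides at ωB97M-V/def2-TZVP//B3LYP-D3(BJ)/def2-SVP in the gas phase on the substituted carbon at carbon path, -60.6 kcal/mol, is higher than that on the substituted carbon at nitrogen path, -62.9 kcal/mol.

And at the level that supplied the geometries? The barrier in electronic energy above the separated molecules at B3LYP-D3(BJ)/def2-SVP in the gas phase on the substituted carbon at carbon path, 2.7 kcal/mol, is higher than that on the substituted carbon at nitrogen path, -2.6 kcal/mol.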